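The bonds that have to be made and broken carry the labels of the reaction `c1ccc2c(c(co2)[CH:4]=[O:9])c1.[C@H]1([C:6](=O)[OH:3])[N:10](CCC1)[C:7]1=[CH:8]COCC1>>C1CC[C@H](/[N+:10]1=[C:7]1\[C@@H:8]([C@@H:4]([OH:9])c2coc3c2cccc3)COCC1)[C:6](=O)[O-:3]`. C4-C8 forms, O9-H3 forms and H3-O3 breaks. C4 is the aldehyde carbon of the substrate, C8 an alkene carbon of the pyranone proline enamine, and H3 the acid hydrogen on O3 of its carboxyl group. C7, the other alkene carbon, bears N10. C7-C8 becomes single, N10-C7 becomes a double bond and O9-C4 drops to a single bond. In the product N10 carries a formal positive charge, O3 a formal negative charge, and O9 belongs to a hydroxyl group with H3. The drawing shows an addition of a proline enamine to an aldehyde.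

How high does the barrier lie? Which kind of energy does a quoted figure belong to, and from where is it counted? Throughout, numbers mean gas-phase electronic energy, counted from the isolated molecules, unless noted. Behind the energies and structures stands OrbMol v2, a neural network potential. The computation shows a 6.9 kcal/mol barrier in electronic energy above the separate molecules. The path started from a single starting conformer.

What does the kind of energy do to that figure? Free energy (low modes after Grimme, 1 atm and 298 K) instead of electronic energy raises the barrier counted from the separate molecules by 14.8 kcal/mol. The treatment of low modes after Grimme places each vibration's entropy between that of a harmonic oscillator and that of a free rotor, the softer the vibration the closer to the rotor, while zero-point energy and enthalpy stay harmonic. On this count this step has a 21.7 kcal/mol barrier in free energy above the isolated molecules.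

From where is the barrier counted? The electronic barrier is 12.3 kcal/mol higher from the two partners' complex than from the isolated molecules. The step then has a 19.2 kcal/mol barrier in electronic energy above the two partners' complex. Beside it stands a 19.2 kcal/mol barrier in free energy above the complex of the two partners.

This step has a reaction energy of 5.0 kcal/mol in electronic energy between the path's two minima (a count that starts at the reactant complex). The potential imitates ωB97M-V in def2-TZVPD. A correction fitted to DFT on steps of this kind lowered the energy of the saddle point by three tenths of a kcal/mol. The electronic energies hold no zero-point energy, while a hydrogen moves in this step.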